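As drawn, `C/[CH:4]=[CH:7]/[CH:8]=[CH2:2].CCC[CH:6]=[O:9]>>CCC[C@H:6]1[C@@H:4](C)[CH:7]=[CH:8][CH2:2][O:9]1` brings an aldehyde together with a diene. C6 is the carbonyl carbon of the aldehyde and carries a propyl group, and O9 is its oxygen. On the diene, the terminal carbon C4 bears a methyl group, the other terminus C2 is a bare methylene end, and C7 and C8 stand between them. The second member, `C/[CH:4]=[CH:7]/[CH:8]=[CH2:2].Clc1ccccc1[CH:6]=[O:9]>>C[C@@H:4]1[CH:7]=[CH:8][CH2:2][O:9][C@@H:6]1c1ccccc1Cl`, keeps the same diene and places a 2-chlorophenyl group on C6 where the other member has propyl. In both, C4-C6 forms and C2-O9 forms, and a new ring closes through C6, C4, C7, C8, C2 and O9. C6-O9 drops to a single bond, C4-C7 and C8-C2 drop to single bonds, and C7-C8 rises to a double bond. The varied group thus sits directly on an atom that gains a bond.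

From the structures alone, one would expect the carbonyl to be the electron-poor partner. The forecaster reasoned that the aryl ring would conjugate with the carbonyl and lower its empty orbital. It reasoned that the ortho chlorine would draw electron density away from the ring and the carbonyl carbon. The propyl chain was expected to donate weakly and to raise that empty orbital. The forecaster thought that the chlorine near the forming C4-C6 bond would take back part of that electronic gain. The forecaster concluded that the 2-chlorophenyl member would have the lower barrier, and it guessed the size of the gap.

The level is ωB97M-V/def2-TZVP//B3LYP-D3(BJ)/def2-SVP in the gas phase, the energies are given in electronic energy and a barrier is counted from the separated molecules, unless something else is named. The blind forecast that the 2-chlorophenyl member would have the lower barrier holds: the barrier in electronic energy above the separated molecules at ωB97M-V/def2-TZVP//B3LYP-D3(BJ)/def2-SVP in the gas phase for the propyl member, 27.5 kcal/mol, is higher than that for the 2-chlorophenyl member, 25.2 kcal/mol. On the size of the gap, the blind forecast of 3.0 kcal/mol for the gap by which the 2-chlorophenyl member would lie below the other, both barriers taken in electronic energy above the separated molecules at ωB97M-V/def2-TZVP//B3LYP-D3(BJ)/def2-SVP in the gas phase, came out 0.7 kcal/mol too large, which counts as a hit. In the calculation, the barrier in electronic energy above the separated molecules at ωB97M-V/def2-TZVP//B3LYP-D3(BJ)/def2-SVP in the gas phase of the propyl member lies 2.3 kcal/mol above that of the 2-chlorophenyl member.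

Now to the transition states. The varied group stands on C6. The bond to ask about next is C4-C6, the one that joins C6 to the diene. C4-C6 at the transition state of the propyl member, 2.06 Å, is shorter than that bond at the transition state of the 2-chlorophenyl member, 2.17 Å. The bond orders are of Wiberg's kind, in the IAO basis, at B3LYP-D3(BJ)/def2-SVP. In those terms, the share of its change in bond order that C4-C6 has made at the transition state of the 2-chlorophenyl member, 42%, and that at the transition state of the propyl member, 47%, are about the same. The other new bond, C2-O9, joins the carbonyl oxygen to the methylene end. C2-O9 at the transition state of the 2-chlorophenyl member, 1.90 Å, is shorter than that bond at the transition state of the propyl member, 1.99 Å. On bond order, the share of its change in bond order that C2-O9 has made at the transition state of the propyl member, 39%, is smaller than that at the transition state of the 2-chlorophenyl member, 46%. Within the 2-chlorophenyl member, the two new bonds can be set beside each other: C2-O9 and C4-C6 are about equally far along at the transition state of the 2-chlorophenyl member. For the position on the path, the transition state is central in both members.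

Where the step ends remains to be asked for both members, and the product in each is the ring already drawn. The reaction energy in electronic energy between the separate, relaxed molecules of the two sides at ωB97M-V/def2-TZVP//B3LYP-D3(BJ)/def2-SVP in the gas phase for the 2-chlorophenyl member, -25.3 kcal/mol, and that for the propyl member, -24.8 kcal/mol, are about the same. One comparison of barriers remains. The barrier in electronic energy above the separated molecules at B3LYP-D3(BJ)/def2-SVP in the gas phase for the propyl member, 22.8 kcal/mol, is higher than that for the 2-chlorophenyl member, 19.3 kcal/mol.

Which distance at the transition state goes with the barrier in this pair?

In this pair the lower barrier in electronic energy above the separated molecules at ωB97M-V/def2-TZVP//B3LYP-D3(BJ)/def2-SVP in the gas phase goes with the shorter C2-O9 distance at the transition state.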